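What happens between acetamide and tert-butyl methyl ether in this step, and what do I allow for on a next step of its kind?

Let us take it slowly, starting from the drawing, where the groups on the reacting atoms can be read off: `C[C:6](N)=[O:9].C[O:2][C:8](C)(C)C>>C[O:2][C:6](C)(N)[O:9][C:8](C)(C)C`. In acetamide, C6 is the carbonyl carbon: it bears a methyl group and an amino group, and it is double-bonded to O9, which carries no other group. In the ether, O2 stands between a methyl group and C8, and C8 is the quaternary carbon of the tert-butyl group, with three methyl groups on it. The bonds that change in this step: two carbon-oxygen bonds form, a carbon-oxygen bond breaks and a carbon-oxygen double bond becomes a single bond; the members of its class, steps that start from two molecules, drawn from a public data set and recomputed here, share this pattern. The sorting looks at the changing bonds and at which of them share an atom, at nothing beyond in the molecules; the members hold up to 10 non-hydrogen atoms.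

Now the changes, atom by atom. C8-O2 breaks, which parts the tert-butyl group from the methoxy oxygen. O2-C6 forms, carrying the methoxy group onto the carbonyl carbon, and C8-O9 forms, carrying the tert-butyl group onto the carbonyl oxygen. C6-O9 drops to a single bond. At the saddle point, O2, C6, O9 and C8 form a ring of four atoms. In the product, `C[O:2][C:6](C)(N)[O:9][C:8](C)(C)C`, C6 is a saturated carbon bearing a methyl group, an amino group, a methoxy group and a tert-butoxy group.

On geometries from B3LYP-D3(BJ)/def2-SVP throughout: electronic energies in the gas phase, with barriers from the separated molecules. This step's barrier is 68.6 kcal/mol at B3LYP-D3(BJ)/def2-SVP and 73.0 kcal/mol at ωB97M-V/def2-TZVP: it moves by +4.4 kcal/mol. That move has a median of +2.9 kcal/mol in its class (102 steps computed alike) and runs from +1.4 kcal/mol to +4.6 kcal/mol in eight of ten: this step lies inside that span. What carries over to a next step computed alike is the barrier at B3LYP-D3(BJ)/def2-SVP plus the class's median, with an allowance of 1.7 kcal/mol, as an estimate of the barrier at ωB97M-V/def2-TZVP: the sum lay that near in eight of ten or more of the steps counted. Left as it stands, this step's 68.6 kcal/mol at B3LYP-D3(BJ)/def2-SVP lies 4.4 kcal/mol from its barrier at ωB97M-V/def2-TZVP; with the median added the sum reads 71.5 kcal/mol and misses by 1.5 kcal/mol: within the allowance. This step is itself among the 102 steps counted.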